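In `CO[CH:4]=[C:1]=O.CO[C:8](OC)=[CH2:7]>>CO[C@H:4]1[C:1](=O)[CH2:7][C:8]1(OC)OC`, methoxy groups sit on two of the four reacting atoms: one on C4 and two on C8. Of the other two, C1 carries a doubly bonded oxygen and C7 carries two hydrogens. As drawn, from left to right, this step is a [2+2] cycloaddition of a ketene with an alkene to a cyclobutanone.

The ketene `CO[CH:4]=[C:1]=O` is a chain of C4, C1 and oxygen, joined by two double bonds in a row. Its outer carbon, C4, has one hydrogen beside the methoxy group, and its middle carbon, C1, has no hydrogen and no group beyond that oxygen. The alkene `CO[C:8](OC)=[CH2:7]` has a bare methylene end, C7, and a second end, C8, with no hydrogen on it. Neither molecule carries a formal charge, and no atom leaves: every atom of both ends up in the one product.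

Two bonds form. C4-C8 is a new bond, joining the carbon with one methoxy group to the carbon with two. C1-C7 is the other new bond, joining the middle carbon of the ketene to the methylene end. C4-C1 drops to a single bond, and C7-C8 drops to a single bond.

What is new in `CO[C@H:4]1[C:1](=O)[CH2:7][C:8]1(OC)OC` is a four-membered ring of carbon atoms, in the order C4, C1, C7, C8. C1 is now a ketone carbon within that ring, C7 is a ring methylene, and C4 and C8 keep their hydrogen and methoxy groups as ring carbons. C4 is drawn as a stereocentre with its configuration given; C8, with two identical groups, is none.

On geometries from B3LYP-D3(BJ)/def2-SVP throughout: electronic energies in the gas phase, with barriers from the complex of the two partners. From the separated molecules this step's barrier at B3LYP-D3(BJ)/def2-SVP reads -4.3 kcal/mol: the minus sign means that the saddle point lies below them; they first bind to a complex 7.6 kcal/mol below them, and from that complex the barriers here are counted. Keep basis-set superposition in mind: with a double-zeta basis, partners that sit close use each other's basis functions, so the complex and the saddle point both come out a few kcal/mol too low relative to the separated molecules. At B3LYP-D3(BJ)/def2-SVP this step's barrier is 3.3 kcal/mol, at B3LYP-D3(BJ)/def2-TZVP 4.5 kcal/mol: a move by +1.2 kcal/mol. Eight of ten of the 94 steps of its class computed alike show a move between +0.7 kcal/mol and +2.1 kcal/mol, with a median of +1.4 kcal/mol: this step lies inside that span. The barrier at B3LYP-D3(BJ)/def2-SVP with the class's median added came within 0.7 kcal/mol of the barrier at B3LYP-D3(BJ)/def2-TZVP in eight of ten or more of these steps: allow for as much on a next step of the class. This step's own sum, 4.7 kcal/mol, misses its barrier at B3LYP-D3(BJ)/def2-TZVP by 0.2 kcal/mol: within the allowance; without the median added the miss is 1.2 kcal/mol; this step is one of the 94 steps counted.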